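What could the forecaster see, and what was hidden from it? It saw the two drawn molecules, the list of bonds that change, and the method; every number of the calculation was hidden. To name the molecules: partner A is `[CH3:2][CH3:8]`, which bears H8, C2, C8 and H2, and partner B is `N[C:4](N)=[N:7]O`, which bears C4 and N7. The drawn reaction is `[CH3:2][CH3:8].N[C:4](N)=[N:7]O>>[CH2:2]=[CH2:8].N[CH:4](N)[NH:7]O`. Two hydrogen atoms leave the hydrocarbon. C2-H2 breaks and C8-H8 breaks, while H2-C4 forms and H8-N7 forms. The reacting atoms lie in a ring of six atoms at the saddle point.

How did the reasoning run from there? The forecaster reasoned that removing two hydrogens from the hydrocarbon is costly. It reasoned that saturating the carbon-nitrogen double bond would return only part of that cost, because the forecaster thought this bond to be stabilised by its amino neighbours. An energetically unfavourable step should, the forecaster argued, have a late transition state. The forecaster judged the breaking bonds to be strong and unactivated, and it thought C4 would be a poor acceptor of hydrogen. The barrier was therefore expected to be very high. The new bond to N7 should, in a late geometry, be only a little stretched from its final length. The new bond to C4 was expected to be somewhat longer than that.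

Which of these items has to be checked at the outset? Geometry comes ahead of energy, and the bond to carbon is a fair place to start. The optimised saddle point has H2-C4 at 1.32 Å at the transition state, set against H2-C4 at 1.11 Å at the product end of the path. The blind forecast of 1.45 Å for H2-C4 at the transition state is 0.13 Å longer than the calculated value and counts as a hit. What about the bond to nitrogen? There the structure shows H8-N7 at 1.27 Å. On this length, the forecast of 1.28 Å for H8-N7 is 0.01 Å longer than the calculated value and counts as a hit. The two bonds that are being given up stand with C2-H2 at 1.43 Å and C8-H8 at 1.40 Å.

Lengths alone do not say how far a bond has changed, and a measure is needed: charges are IAO charges and bond orders are Wiberg bond orders in the IAO basis, at B3LYP-D3(BJ)/def2-SVP. By that measure the bond order of H2-C4 at the transition state, 0.51, and that of H8-N7, 0.50, are about the same. For the set of four, the four forming and breaking bonds have made 56% of their change in bond order on average at the transition state. Where on the path does the saddle point then lie? The blind forecast that the transition state would be late does not hold: this is a central transition state.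

What does each molecule pay to reach this shape? An energy needs its convention: barriers are counted from the complex of the two partners; unless something else is named they are given in electronic energy, in the gas phase, at ωB97M-V/def2-TZVP//B3LYP-D3(BJ)/def2-SVP. For the hydrocarbon the calculation finds 60.6 kcal/mol of electronic energy to distort partner A into its transition-state shape at B3LYP-D3(BJ)/def2-SVP in the gas phase. Its counterpart needs 26.7 kcal/mol of electronic energy to distort partner B into its transition-state shape at B3LYP-D3(BJ)/def2-SVP in the gas phase. Between the two shapes there is an electronic interaction energy of -24.2 kcal/mol between the two distorted partners at the transition state at B3LYP-D3(BJ)/def2-SVP in the gas phase.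

How high is the climb from the complex, and does the answer depend on the functional? Across the three methods, the barrier in electronic energy above the complex of the two partners in the gas phase, always with the saddle point and the minima on both sides as optimised at B3LYP-D3(BJ)/def2-SVP, comes to 68.0 kcal/mol at B3LYP-D3(BJ)/def2-SVP, 74.1 kcal/mol at M06-2X/def2-TZVP and 74.9 kcal/mol at ωB97M-V/def2-TZVP. As to the height, the blind forecast of 62.0 kcal/mol for the barrier in electronic energy above the complex of the two partners at ωB97M-V/def2-TZVP//B3LYP-D3(BJ)/def2-SVP in the gas phase lies 12.9 kcal/mol under the calculated value.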